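`[CH3:3][OH:1].C[C:9](c1c(F)c(F)c(F)c(F)c1F)=[O:2]>>[CH2:3]=[O:1].C[C@H:9](c1c(F)c(F)c(F)c(F)c1F)[OH:2]` is the pentafluorophenyl member, and `[CH3:3][OH:1].COC(=O)c1ccc([C:9](C)=[O:2])cc1>>[CH2:3]=[O:1].COC(=O)c1ccc([C@H:9](C)[OH:2])cc1` is the 4-(methoxycarbonyl)phenyl member. Taken from left to right as drawn, the one reaction is an uncatalysed transfer of two hydrogens from an alcohol to a carbonyl group and so is the other.

Both members have the same alcohol partner, methanol, and the same methyl group on C9. On the left-hand side of each reaction stand methanol, with H3 on its carbon C3 and H1 on its oxygen O1, and an aryl methyl ketone, whose carbonyl carbon C9 carries O2. On the right-hand side stand formaldehyde and a secondary alcohol. The right-hand side has two bonds that the left-hand side lacks: H3-C9, which places a hydrogen on the former carbonyl carbon, and H1-O2, which makes O2 a hydroxyl oxygen. H3-C3 and O1-H1 are gone. C3-O1 rises to a double bond, and C9-O2 drops to a single bond. The one group that is changed is the aryl group. In the pentafluorophenyl member it is a benzene ring with fluorine on all five ring carbons that do not carry C9. In the 4-(methoxycarbonyl)phenyl member it is a benzene ring with an ester group across the ring from C9. On each side of each reaction, the aryl group is bonded directly to C9 through a ring carbon, and so it sits on an atom whose bonds change. The ester group of the 4-(methoxycarbonyl)phenyl member lies further off, separated from C9 by the ring.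

A reaction energy is, for both members, the difference between the separate, relaxed molecules of the two sides, left-hand side subtracted from right-hand side; a difference of 1.0 kcal/mol or less is too close to call; above that, the lower reaction energy is the more negative or less positive one; in the solvent model no structure is relaxed again: reactants and products stand as optimised in the gas phase; the level B3LYP-D3(BJ)/def2-SVP and electronic energy are common to the four reaction energies.

The pentafluorophenyl member's reaction energy in the gas phase amounts to 4.9 kcal/mol, the 4-(methoxycarbonyl)phenyl member's to 10.0 kcal/mol: the pentafluorophenyl member is lower in reaction energy by 5.1 kcal/mol.

In a conductor-like polarizable continuum model of acetonitrile the pentafluorophenyl member shows a reaction energy of 6.2 kcal/mol, the 4-(methoxycarbonyl)phenyl member one of 10.4 kcal/mol: the pentafluorophenyl member is lower in reaction energy by 4.2 kcal/mol.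

The 4-(methoxycarbonyl)phenyl member's reaction energy less the pentafluorophenyl member's equals the energy of an exchange on paper, in which the 4-(methoxycarbonyl)phenyl member's reaction runs forwards and the pentafluorophenyl member's backwards.

Between the gas phase and the conductor-like model of acetonitrile the shifts in reaction energy are +1.3 kcal/mol for the pentafluorophenyl member, +0.4 kcal/mol for the 4-(methoxycarbonyl)phenyl member; the difference reads +5.1 kcal/mol in the gas phase and +4.2 kcal/mol in the conductor-like model of acetonitrile and so changes by 0.9 kcal/mol.

The count for this class covers 242 pairs built from 215 reactions: this change of medium shifts a reaction energy by 0.8 kcal/mol and the difference within a pair by 0.5 kcal/mol, median sizes; in eight pairs out of ten the difference changes by at most 1.1 kcal/mol; a lower member can be named in the gas phase in 153 pairs: in the conductor-like model of acetonitrile the same member is lower in 143, the other in none, and the call is too close in 10; that count includes this pair.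

In the case of one more pair from this class, take the difference as it stands in the gas phase and use that value in the conductor-like model of acetonitrile: eight pairs out of ten stay within 1.1 kcal/mol; the ranking is kept in 143 of 153 ranked pairs; single reaction energies are shifted more, but less than twice as much: 0.8 kcal/mol against 0.5 kcal/mol in the median; agreement between the two settings is counted; the accuracy of the continuum model is a separate matter.

This pair's own difference changes by 0.9 kcal/mol between the two settings, within the rule's 1.1 kcal/mol; and the pentafluorophenyl member keeps the lower reaction energy from the gas phase to the conductor-like model of acetonitrile.

How often such an estimate holds was counted on some computed cases of the class; for further cases it may hold less often.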